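`C[C:3]1(C)[CH:4]=[CH:7][CH:2]=[CH:5][S:1]1>>C[C:3](C)=[CH:4]/[CH:7]=[CH:2]\[CH:5]=[S:1]`

`CC[C:4]1=[CH:7][CH:2]=[CH:5][S:1][C:3]1(C)C>>CC[C:4](/[CH:7]=[CH:2]\[CH:5]=[S:1])=[C:3](C)C`

Read from left to right, both reactions drawn here are of one class: each is a six-electron ring opening of a 2H-thiopyran, in which the bond from sulfur to the saturated ring carbon breaks, to an open-chain thiocarbonyl compound with a cis middle double bond.

Same in both: a six-membered ring of S1, C3, C4, C7, C2 and C5, with two methyl groups on the saturated carbon C3 and ring double bonds at C4-C7 and C2-C5. Sulfur is bonded to C3 and to C5. In the hydrogen member and the ethyl member alike, the one bond that breaks is S1-C3, and no new bond forms between atoms that were apart. Around the ring, C3-C4 rises to a double bond, C7-C2 rises to a double bond and S1-C5 rises to a double bond, while C4-C7 drops to a single bond and C2-C5 drops to a single bond.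

The changed group sits on C4: the hydrogen member carries a hydrogen there, the ethyl member an ethyl group. C4 keeps its neighbours and stands right next to C3, the ring carbon of the breaking bond.

Both products are open chains running C3, C4, C7, C2, C5, S1: two methyl groups on C3 at one end, a terminal thiocarbonyl sulfur on C5 at the other, and the group on C4 carried over intact.

Both members' barriers are counted from the reactant at its lowest located minimum; no lower barrier is named where the two lie within 1.0 kcal/mol; both levels use one set of geometries, optimised at B3LYP-D3(BJ)/def2-SVP; the kind of energy and the medium stay the same throughout: electronic energy, in the gas phase.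

For the hydrogen member the barrier at M06-2X/def2-TZVP is 29.6 kcal/mol, for the ethyl member it is 30.9 kcal/mol: the two lie 1.3 kcal/mol apart, and the hydrogen member has the lower barrier.

At ωB97M-V/def2-TZVP the calculation gives 30.9 kcal/mol for the hydrogen member and 32.0 kcal/mol for the ethyl member; the gap is 1.1 kcal/mol, and the lower barrier is the hydrogen member's.

Going from M06-2X/def2-TZVP to ωB97M-V/def2-TZVP, the barrier of the hydrogen member moves by +1.3 kcal/mol, that of the ethyl member by +1.1 kcal/mol; with its sign, as the ethyl member's barrier less the hydrogen member's, the gap reads +1.3 kcal/mol and then +1.1 kcal/mol: a move of 0.2 kcal/mol.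

Taking the counted pairs of the class together, 263 pairs of 242 reactions, a barrier's move has a median size of 1.2 kcal/mol, a gap's move one of 0.2 kcal/mol, and eight of ten gaps move by no more than 0.4 kcal/mol; of the 154 pairs whose gap is called at M06-2X/def2-TZVP, the order at ωB97M-V/def2-TZVP is the same in 148, the reverse in none and too close to call in 6; this pair is one of those counted.

As for a further pair of this class, what the gap is at M06-2X/def2-TZVP serves as the estimate at ωB97M-V/def2-TZVP, and eight of ten stay within 0.4 kcal/mol of that; against a gap's 0.2 kcal/mol, a barrier's own median move is 1.2 kcal/mol: twice as much or more; how true either level is lies outside these numbers.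

This pair's gap moves by 0.2 kcal/mol, within the allowance of 0.4 kcal/mol; the pair's order holds: the hydrogen member has the lower barrier at M06-2X/def2-TZVP and at ωB97M-V/def2-TZVP.

How often such an estimate holds was counted on some computed cases of the class; for further cases it may hold less often.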